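`C/[CH:8]=[CH:7]/[CH-:6][N+:4]#[C:3]c1ccc([N+](=O)[O-])cc1>>C[C@@H:8]1[CH:7]=[CH:6][N:4]=[C:3]1c1ccc([N+](=O)[O-])cc1`

`C/[CH:8]=[CH:7]/[CH-:6][N+:4]#[C:3]C(F)(F)F>>C[C@H:8]1[CH:7]=[CH:6][N:4]=[C:3]1C(F)(F)F`

Read from left to right, both reactions drawn here are of one class: each is a 1,5-electrocyclisation of a C-vinyl nitrile ylide.

The single change between the two structures is the group on C3. The 4-nitrophenyl member carries there a benzene ring with a nitro group para to the point of attachment, and the trifluoromethyl member carries a carbon with three fluorine atoms. This group sits directly on a reacting atom: C3 is one end of the bond that forms. Everything else in the drawings is common to both members. The reacting chain runs C8, C7, C6, N4, C3, with a methyl group on C8. In each reactant, a double bond joins C7 and C8, a triple bond joins N4 and C3, C6 bears a formal negative charge and N4 a formal positive charge. C3-C8 forms between the two ends of the chain; it is the one new bond of each reaction, and no bond is lost. C7-C8 drops to a single bond, and C6-C7 rises to a double bond. N4 and C3 remain joined, by a double bond in the drawn products. Each product is neutral and holds a five-membered ring with one nitrogen atom and two double bonds. In that ring, C8 is a saturated carbon bearing the methyl group and a hydrogen, and C3 is the imine carbon bearing the varied group.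

One set of geometries, from the gas phase, serves both media; for either member a barrier is the height above the reactant at its lowest located minimum; a gap is called only where it is larger than 1.0 kcal/mol; the numbers compared are electronic energies at B3LYP-D3(BJ)/def2-SVP. In the gas phase, the 4-nitrophenyl member has a barrier of 12.5 kcal/mol and the trifluoromethyl member one of 13.8 kcal/mol; the gap is 1.3 kcal/mol, and the lower barrier is the 4-nitrophenyl member's. The barriers in a conductor-like polarizable continuum model of acetonitrile are 12.9 kcal/mol for the 4-nitrophenyl member and 14.3 kcal/mol for the trifluoromethyl member; the 4-nitrophenyl member's is the lower by 1.4 kcal/mol. Going from the gas phase to the conductor-like model of acetonitrile, the barrier of the 4-nitrophenyl member moves by +0.4 kcal/mol, that of the trifluoromethyl member by +0.5 kcal/mol; the trifluoromethyl member's barrier less the 4-nitrophenyl member's makes a gap of +1.3 kcal/mol before the change and of +1.4 kcal/mol after, a move of 0.1 kcal/mol. Among 117 counted pairs that 104 reactions of the class form, the sizes of the moves have these medians: 0.3 kcal/mol for a barrier, 0.3 kcal/mol for a gap; for eight of ten gaps the move is 0.5 kcal/mol or less; among the 58 pairs with a called gap in the gas phase the order is the same in the conductor-like model of acetonitrile for 49, the other way round for none and too close to call for 9; this pair is among those counted. Where a further pair of the class comes in, the gap in the conductor-like model of acetonitrile is estimated as the gap in the gas phase, plus or minus 0.5 kcal/mol in eight cases of ten; a barrier's own median move, 0.3 kcal/mol, does not exceed a gap's 0.3 kcal/mol; how true the continuum model is lies outside these numbers. This pair's gap moves by 0.1 kcal/mol, within the allowance of 0.5 kcal/mol; the 4-nitrophenyl member has the lower barrier in the gas phase and in the conductor-like model of acetonitrile alike: the order holds.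

How often such an estimate holds was counted on some computed cases of the class; for further cases it may hold less often.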